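`COc1ccc([C:5]2=[CH:1][C:3](=O)[C@H:9]2C#N)cc1`

On this small ring the para-methoxyphenyl group sits on C5, the cyano group sits on the neighbouring carbon C9, and the ketone carbon C3 stands next to C9 on the other side. C1 carries a hydrogen and nothing else beyond its two ring neighbours. The reaction as drawn is `COc1ccc([C:5]2=[CH:1][C:3](=O)[C@H:9]2C#N)cc1>>COc1ccc(/[C:5]([CH:1]=[C:3]=O)=[CH:9]\C#N)cc1`.

Take the left side. It is a cyclobutenone, a ring of four carbons: C5 is double-bonded to C1, C1 is joined to C3, C3 to C9, and C9 back to C5. C9 is the one ring carbon with four single bonds, and it holds a hydrogen and the cyano group. It is the one stereocentre in the molecule.

The right side has lost the four-membered ring, and the benzene ring stays. C5 keeps the aryl group and is double-bonded to C9, which keeps its hydrogen and its cyano group. C5 is also single-bonded to C1, and C1 is double-bonded to C3, which keeps its oxygen. That end of the molecule is a ketene, and the stereocentre is gone. Across the carbon-carbon double bond that carries the cyano group, the drawing puts the cyano group and the aryl group cis.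

Now count what has to change. The atoms are the same on both sides, so this is one molecule rearranging, with a formal charge on neither side. One bond has to go, the ring bond between the ketone carbon and the carbon with the cyano group: C3-C9 breaks. No new bond forms between atoms that were unconnected. C3-C1 rises to a double bond and C5-C9 rises to a double bond, while C1-C5 drops to a single bond. The carbonyl carbon C3 ends up with two double bonds, one to C1 and one to its oxygen. What I want to know is how high the pass is on the way to opening this ring.

Energies are electronic, at B3LYP-D3(BJ)/def2-SVP; the barrier is counted from the minimum at the reactant end of the path; each number in a solvent rests on single points at the gas-phase geometries and is set against the gas phase; 0.5 kcal/mol or less counts as about the same. For this ring opening the calculation finds a barrier of 17.5 kcal/mol in the gas phase. Acetonitrile raises the barrier by 0.9 kcal/mol in the conductor-like model and raises it by 1.4 kcal/mol in SMD. Toluene raises the barrier by 0.6 kcal/mol in the conductor-like model and raises it by 1.0 kcal/mol in SMD. In the conductor-like model the barrier comes out about the same in acetonitrile and in toluene: 0.3 kcal/mol apart. By charge is meant the IAO charge. The labelled atoms are C1, C3, C5 and C9, the ring carbons of the reactant as drawn; at them C3-C9 breaks, C3-C1 and C5-C9 rise to double bonds, and C1-C5 drops to a single bond. Signs aside, the labelled atoms bear 0.23 e more charge at the transition state than at the reactant end of the path. Of every 100 steps computed alike whose labelled atoms bear over 0.10 e more charge, signs aside, at the transition state, acetonitrile in the conductor-like model lowers the barrier in 64, leaves it about the same in 20 and raises it in 16: this step is one of the 16 with the higher barrier; in SMD acetonitrile raises this step's barrier.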